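`C[C-:7]=[N+:5]=[O:9].C=[C:1]=[NH:4]`

Five atoms carry the change in this step: C1 and N4 of `C=[C:1]=[NH:4]`, and C7, N5 and O9 of `C[C-:7]=[N+:5]=[O:9]`. At the saddle point these reacting atoms form a ring of five. The drawn structures show what has to happen. N4-C7 forms and C1-O9 forms, so the two molecules are joined at both ends of the three-atom unit, and the product `C=[C:1]1[O:9][N:5]=[C:7](C)[NH:4]1` results. Within the partners, N4-C1 drops to a single bond, and O9-N5 drops to a single bond. The methyl group on C7 and the methylene end on C1 are carried through unchanged.

The saddle point and the minima on both sides of it were optimised at B3LYP-D3(BJ)/def2-SVP; the remaining levels are single points on those structures. What is open is how the height of the barrier depends on the level that is named with it. What does the dispersion term contribute? What does each change of level do to the barrier, and where does the barrier then stand?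

A convention is needed for the energies: barriers are counted from the separated molecules; unless something else is named they are given in electronic energy, in the gas phase, at B3LYP-D3(BJ)/def2-SVP.

The dispersion term comes at the start of the survey: at B3LYP-D3(BJ)/def2-SVP, in electronic energy, the D3(BJ) dispersion term lowers the barrier, counted from the separated molecules, by 4.5 kcal/mol. For the next level, set against B3LYP-D3(BJ)/def2-SVP, M06-2X/def2-TZVP//B3LYP-D3(BJ)/def2-SVP raises the barrier, counted from the separated molecules, by 6.2 kcal/mol, both in electronic energy in the gas phase. For the remaining one, set against B3LYP-D3(BJ)/def2-SVP, ωB97M-V/def2-TZVP//B3LYP-D3(BJ)/def2-SVP raises the barrier, counted from the separated molecules, by 3.1 kcal/mol, both in electronic energy in the gas phase.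

The barriers themselves are taken in the same order of levels. The geometry's own level yields a barrier in electronic energy above the separated molecules at B3LYP-D3(BJ)/def2-SVP in the gas phase that comes to 13.9 kcal/mol. With the dispersion term left out, the calculation gives a barrier in electronic energy above the separated molecules at B3LYP/def2-SVP//B3LYP-D3(BJ)/def2-SVP in the gas phase that comes to 18.3 kcal/mol. The next single point has a barrier in electronic energy above the separated molecules at M06-2X/def2-TZVP//B3LYP-D3(BJ)/def2-SVP in the gas phase that comes to 20.0 kcal/mol. The survey of this one saddle point closes with a barrier in electronic energy above the separated molecules at ωB97M-V/def2-TZVP//B3LYP-D3(BJ)/def2-SVP in the gas phase that comes to 16.9 kcal/mol.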